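`O=[N+]([O-])c1ccc([C:6]2=[CH:3][C:9](=O)[C@H:4]2F)cc1`

The four-membered ring of the reactant holds C6, C3, C9 and C4. C6 carries the nitrophenyl group and is double-bonded to C3, which bears one hydrogen. C9 is the carbonyl carbon, and C4, bonded to both C9 and C6, bears fluorine and one hydrogen. The step as drawn is `O=[N+]([O-])c1ccc([C:6]2=[CH:3][C:9](=O)[C@H:4]2F)cc1>>O=[N+]([O-])c1ccc(/[C:6]([CH:3]=[C:9]=O)=[CH:4]\F)cc1`. Across the arrow the ring opens: C9-C4 breaks, C9-C3 rises to a double bond, C6-C4 rises to a double bond and C3-C6 drops to a single bond. The product is an open chain in which C9 bears its oxygen and C3, and C4 keeps its fluorine and hydrogen. As drawn, from left to right, this step is an electrocyclic ring opening of a cyclobutenone to a vinylketene.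

The saddle point and the minima on both sides were optimised at B3LYP-D3(BJ)/def2-SVP in the gas phase, and every other level here is a single point on those geometries. How high is the barrier of this step at each level? How far does the number differ from one level to another? For the energies below, barriers are counted from the reactant at its lowest located minimum; unless something else is named they are given in electronic energy, in the gas phase, at B3LYP-D3(BJ)/def2-SVP.

One level shares its functional with the geometry's own level and differs in the basis set. In the calculation, set against B3LYP-D3(BJ)/def2-SVP, B3LYP-D3(BJ)/6-31G(d)//B3LYP-D3(BJ)/def2-SVP moves the barrier, counted from the reactant at its lowest located minimum, by 0.5 kcal/mol, which counts as about the same, both in electronic energy in the gas phase. Two further levels differ in both functional and basis set. As computed, set against B3LYP-D3(BJ)/def2-SVP, M06-2X/6-311+G(d,p)//B3LYP-D3(BJ)/def2-SVP raises the barrier, counted from the reactant at its lowest located minimum, by 3.2 kcal/mol, both in electronic energy in the gas phase. Next, set against B3LYP-D3(BJ)/def2-SVP, PBE0-D3(BJ)/def2-TZVP//B3LYP-D3(BJ)/def2-SVP raises the barrier, counted from the reactant at its lowest located minimum, by 1.9 kcal/mol, both in electronic energy in the gas phase. The remaining level keeps the basis set of the geometry's own level and differs in the functional. For this last one, set against B3LYP-D3(BJ)/def2-SVP, ωB97X-D/def2-SVP//B3LYP-D3(BJ)/def2-SVP raises the barrier, counted from the reactant at its lowest located minimum, by 4.8 kcal/mol, both in electronic energy in the gas phase. For the barriers themselves, with the geometry's own level at the head and the others in the same order, with the saddle point and the minima on both sides kept as optimised at B3LYP-D3(BJ)/def2-SVP, the barrier in electronic energy above the reactant at its lowest located minimum in the gas phase comes to 22.0 kcal/mol at B3LYP-D3(BJ)/def2-SVP, 22.5 kcal/mol at B3LYP-D3(BJ)/6-31G(d), 25.2 kcal/mol at M06-2X/6-311+G(d,p), 23.9 kcal/mol at PBE0-D3(BJ)/def2-TZVP and 26.8 kcal/mol at ωB97X-D/def2-SVP.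

The two sides of the step differ in their bonding: a closed ring on the left, an open chain on the right. What energy separates them at each level, and with what sign? The calculation gives a reaction energy of -1.3 kcal/mol in electronic energy between the separate, relaxed molecules of the two sides at B3LYP-D3(BJ)/def2-SVP in the gas phase. The single point with the same functional gives a reaction energy of 0.6 kcal/mol in electronic energy between the separate, relaxed molecules of the two sides at B3LYP-D3(BJ)/6-31G(d)//B3LYP-D3(BJ)/def2-SVP in the gas phase. Then come a reaction energy of -0.7 kcal/mol in electronic energy between the separate, relaxed molecules of the two sides at M06-2X/6-311+G(d,p)//B3LYP-D3(BJ)/def2-SVP in the gas phase and a reaction energy of 2.4 kcal/mol in electronic energy between the separate, relaxed molecules of the two sides at PBE0-D3(BJ)/def2-TZVP//B3LYP-D3(BJ)/def2-SVP in the gas phase. The series closes with a reaction energy of 2.5 kcal/mol in electronic energy between the separate, relaxed molecules of the two sides at ωB97X-D/def2-SVP//B3LYP-D3(BJ)/def2-SVP in the gas phase.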